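`O=[C:7]=[CH:5]F.C1COC(C[CH:8]=[O:4])O1`

Two new bonds are needed to turn the two molecules into one ring: C5-C8 forms and C7-O4 forms. In the same step, C5-C7 drops to a single bond, and C8-O4 drops to a single bond. Read off the drawn structures, `O=[C:7]=[CH:5]F` brings C5, which bears the fluorine, and C7, the carbon doubly bonded both to C5 and to its own oxygen. The partner `[O:4]=[CH:8]CC1OCCO1` brings the aldehyde carbon C8 and its oxygen O4, with a methylene group linking C8 to a five-membered ring that holds two oxygens. That ring is untouched by the step. The product `O=C1O[C@H](CC2OCCO2)[C@@H]1F` contains a four-membered ring with one oxygen and a carbonyl carbon among its members.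

The saddle point between these two sides and the minima around it were optimised at B3LYP-D3(BJ)/def2-SVP in the gas phase. Every other level discussed here is a single point on those structures. Several questions are open at this stage. How high is the barrier at the level of the geometry? What do the other levels give for this saddle point, one functional after another and one basis set after another? And how far does each of those numbers stand from the value at the geometry's own level?

Unless something else is named, an energy here is an electronic energy at B3LYP-D3(BJ)/def2-SVP in the gas phase, and a barrier is counted from the separated molecules. The calculation assigns the step a barrier in electronic energy above the separated molecules at B3LYP-D3(BJ)/def2-SVP in the gas phase that comes to 8.6 kcal/mol. The first single point yields a barrier in electronic energy above the separated molecules at B3LYP/6-31G(d)//B3LYP-D3(BJ)/def2-SVP in the gas phase that comes to 13.5 kcal/mol. The next one yields a barrier in electronic energy above the separated molecules at PBE0-D3(BJ)/def2-SVP//B3LYP-D3(BJ)/def2-SVP in the gas phase that comes to 7.3 kcal/mol. A further single point brings a barrier in electronic energy above the separated molecules at ωB97X-D/def2-SVP//B3LYP-D3(BJ)/def2-SVP in the gas phase that comes to 12.7 kcal/mol. The series closes with a barrier in electronic energy above the separated molecules at ωB97X-D/def2-TZVP//B3LYP-D3(BJ)/def2-SVP in the gas phase that comes to 15.3 kcal/mol.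

Now the two ends of the step. The geometry's own level assigns a -46.0 kcal/mol reaction energy in electronic energy between the separate, relaxed molecules of the two sides at B3LYP-D3(BJ)/def2-SVP in the gas phase. The first single point yields a -42.3 kcal/mol reaction energy in electronic energy between the separate, relaxed molecules of the two sides at B3LYP/6-31G(d)//B3LYP-D3(BJ)/def2-SVP in the gas phase. The next one yields a -53.7 kcal/mol reaction energy in electronic energy between the separate, relaxed molecules of the two sides at PBE0-D3(BJ)/def2-SVP//B3LYP-D3(BJ)/def2-SVP in the gas phase. A further single point brings a -51.0 kcal/mol reaction energy in electronic energy between the separate, relaxed molecules of the two sides at ωB97X-D/def2-SVP//B3LYP-D3(BJ)/def2-SVP in the gas phase. The series closes with a -44.3 kcal/mol reaction energy in electronic energy between the separate, relaxed molecules of the two sides at ωB97X-D/def2-TZVP//B3LYP-D3(BJ)/def2-SVP in the gas phase.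

There remains the distance of each barrier from the value at the level of the geometry, taken in the order used above. To begin, in electronic energy in the gas phase, the change from B3LYP-D3(BJ)/def2-SVP to B3LYP/6-31G(d)//B3LYP-D3(BJ)/def2-SVP raises the barrier, counted from the separated molecules, by 4.9 kcal/mol. Next, in electronic energy in the gas phase, the change from B3LYP-D3(BJ)/def2-SVP to PBE0-D3(BJ)/def2-SVP//B3LYP-D3(BJ)/def2-SVP lowers the barrier, counted from the separated molecules, by 1.3 kcal/mol. Then, in electronic energy in the gas phase, the change from B3LYP-D3(BJ)/def2-SVP to ωB97X-D/def2-SVP//B3LYP-D3(BJ)/def2-SVP raises the barrier, counted from the separated molecules, by 4.1 kcal/mol. Finally, in electronic energy in the gas phase, the change from B3LYP-D3(BJ)/def2-SVP to ωB97X-D/def2-TZVP//B3LYP-D3(BJ)/def2-SVP raises the barrier, counted from the separated molecules, by 6.7 kcal/mol.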